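The bromo member is drawn as `F[C:1]F.Br[C:6]1=[CH:8]CCCC1>>F[C:1]1(F)[C@@:6]2(Br)CCCC[C@@H:8]12`, and the fluoro member as `F[C:1]F.F[C:6]1=[CH:8]CCCC1>>F[C:1]1(F)[C@:6]2(F)CCCC[C@H:8]12`. The pair shown is made of two reactions of a single class: from left to right as drawn, an addition of a singlet carbene to an alkene (cyclopropanation) each time.

A single group is swapped between the two structures: the halogen on C6 is bromine in the bromo member and fluorine in the fluoro member. On the left-hand side of each reaction stand two separate molecules. One is the carbene, whose carbon C1 carries two fluorine atoms. The other is a six-membered carbon ring with a double bond C6-C8, in which C6 bears the halogen and C8 bears a hydrogen. On the right-hand side stands one molecule. In both members it has two bonds that the left-hand side lacks, C1-C6 and C1-C8. C6-C8 drops to a single bond, and the drawing shows no bond gone. C1, C6 and C8 make a three-membered ring, which shares C6-C8 with the six-membered ring. The changed group sits directly on C6, an atom whose bonds change, on each side of the reaction. On the left-hand side C6 is joined to C8 by the double bond. On the right-hand side the halogen stands on a corner of the three-membered ring, next to both C1 and C8.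

Lower means further towards the negative; at 1.0 kcal/mol or less apart, two reaction energies are too close to call; only the medium changes; the reaction energies stay electronic and at B3LYP-D3(BJ)/def2-SVP; a reaction energy is, for both members, the difference between the separate, relaxed molecules of the two sides, left-hand side subtracted from right-hand side; reactants and products keep their gas-phase structures, and the solvent model is applied to these in a single-point calculation. In the gas phase, -50.2 kcal/mol is computed as the reaction energy of the bromo member, -48.1 kcal/mol as that of the fluoro member; the difference comes to 2.1 kcal/mol, and the lower value belongs to the bromo member. Taken in a conductor-like polarizable continuum model of acetonitrile, the reaction energy is -49.8 kcal/mol in the bromo member's case and -48.0 kcal/mol in the fluoro member's: the bromo member is lower in reaction energy by 1.8 kcal/mol. The difference, the fluoro member's reaction energy less the bromo member's, is itself a reaction energy: that of a formal exchange, the fluoro member's reaction run forwards and the bromo member's run backwards. The step from the gas phase to the conductor-like model of acetonitrile changes the reaction energy of the bromo member by +0.4 kcal/mol and that of the fluoro member by +0.1 kcal/mol; with its sign, the difference is +2.1 kcal/mol before and +1.8 kcal/mol after the change, 0.3 kcal/mol apart. For 106 pairs from 78 reactions of the class, 0.2 kcal/mol is the median size of a difference's change, 0.4 kcal/mol that of a reaction energy's shift; in eight pairs out of ten the change is 0.5 kcal/mol or less; of 65 pairs with a lower member in the gas phase, that member is still the lower in the conductor-like model of acetonitrile in 64, the other one in none, and the call is too close in 1; that count includes this pair. Given a further pair from this class, no correction is applied: the difference in the gas phase is taken over in the conductor-like model of acetonitrile, and eight times out of ten that misses by 0.5 kcal/mol or less; the ranking is kept in 64 of 65 ranked pairs; one reaction energy alone shifts by 0.4 kcal/mol in the median, at least double the 0.2 kcal/mol of a difference; what is measured is the change of medium, not the error of the continuum model. For this pair the rule is off by 0.3 kcal/mol, a miss within the 0.5 kcal/mol that covers eight pairs in ten; the bromo member stays the lower member, in the gas phase and in the conductor-like model of acetonitrile.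

How often such an estimate holds was counted on some computed cases of the class; for further cases it may hold less often.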